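In `COC(=O)C[C:4]#[N+:9][S-:1].c1csc([CH:5]=[CH2:7])c1>>COC(=O)C[C:4]1=[N:9][S:1][CH2:7][C@H:5]1c1cccs1`, how do the new bonds C4-C5 and S1-C7, with the changes at C4-N9 and C5-C7, turn the two reactants into the product?

As drawn, from left to right, this step is a 1,3-dipolar cycloaddition of a nitrile sulfide to an alkene.

C4-C5 forms between the nitrile carbon of one reactant and the substituted alkene carbon of the other, and S1-C7 forms between the terminal sulfur and the alkene's methylene end. No pair of atoms is parted outright. What is gone is multiple-bond character: C4-N9, a triple bond on the left, is drawn double in the product, and C5-C7 drops to a single bond.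

The first reactant, `COC(=O)C[C:4]#[N+:9][S-:1]`, is a nitrile sulfide. Its chain runs C4, N9, S1, with a formal positive charge on N9 and a formal negative charge on S1. C4 carries a methylene group, and that methylene bears a methyl ester group. The second reactant, `[CH2:7]=[CH:5]c1cccs1`, is a thiophene with a vinyl group on the ring carbon next to the ring sulfur. C5 is the vinyl carbon joined to the thiophene, and C7 is the terminal methylene carbon.

The product, `COC(=O)C[C:4]1=[N:9][S:1][CH2:7][C@H:5]1c1cccs1`, is neutral at every atom and has a five-membered ring of S1, N9, C4, C5 and C7. Inside that ring, N9 is bonded to S1 and C4. C5 carries one hydrogen and the thiophene, and is a stereocentre with one configuration drawn.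

Each reaction energy is taken between the separate, relaxed molecules of the two sides; both levels are run on one set of geometries, from B3LYP-D3(BJ)/def2-SVP; all energies are electronic energies in the gas phase.

At B3LYP-D3(BJ)/def2-SVP this step's reaction energy is -45.2 kcal/mol; at B3LYP-D3(BJ)/def2-TZVP it is -41.3 kcal/mol; the shift is +3.9 kcal/mol.

Among the 792 steps counted for this class, shifts run from +2.7 kcal/mol to +4.7 kcal/mol in eight cases of ten, with a median of +3.6 kcal/mol; this step is among those counted and lies inside that span.

On a further step of the class, add 3.6 kcal/mol to its reaction energy at B3LYP-D3(BJ)/def2-SVP to estimate the one at B3LYP-D3(BJ)/def2-TZVP, usually to within 1.1 kcal/mol, that span's farthest reach from its median; that margin is on the change of level alone.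

This step by the rule: -45.2 kcal/mol plus 3.6 kcal/mol comes to -41.6 kcal/mol, against -41.3 kcal/mol at B3LYP-D3(BJ)/def2-TZVP; the two values lie 0.3 kcal/mol apart, inside the margin.

How often such an estimate holds was counted on some computed cases of the class; for further cases it may hold less often.

This step's reaction energy is better taken from ωB97M-V/def2-TZVP, which on the same geometries gives -52.8 kcal/mol.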